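`C[CH2:6][OH:1].C[C@@H](c1ccccc1Cl)[CH:4]=[O:7]`

What has to happen for this alcohol to pass two hydrogens over to this carbonyl group?

The bonds to make are H6-C4 and H1-O7, and the bonds to break are H6-C6 and O1-H1, in the step drawn as `C[CH2:6][OH:1].C[C@@H](c1ccccc1Cl)[CH:4]=[O:7]>>C[CH:6]=[O:1].C[C@@H](c1ccccc1Cl)[CH2:4][OH:7]`. Read the left side atom by atom. In `C[CH2:6][OH:1]`, H6 is bonded to C6, the carbon that carries the oxygen O1, and H1 is bonded to O1 itself. In `C[C@H]([CH:4]=[O:7])c1ccccc1Cl`, C4 is the carbonyl carbon and O7 is its oxygen. So H6 passes from C6 to C4, and H1 passes from O1 to O7. On the right stand `C[CH:6]=[O:1]` and `C[C@H]([CH2:4][OH:7])c1ccccc1Cl`. In the drawing, C6-O1 rises to a double bond and C4-O7 drops to a single bond. The methyl group on C6 and the chlorinated benzene ring on the carbon next to C4 carry none of the changing bonds. The two molecules swap roles, then: the alcohol ends as a carbonyl compound, and the carbonyl compound ends as an alcohol.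

The step drawn here, read from left to right, is an uncatalysed transfer of two hydrogens from an alcohol to a carbonyl group.

What stays open is where the transition state lies, how high the barrier stands, and where the product end lies in energy. Two conventions come in here. Unless something else is named, an energy here is an electronic energy at B3LYP-D3(BJ)/def2-SVP in the gas phase and a barrier is counted from the complex of the two partners. For the bonds, bond orders are Wiberg bond orders in the IAO basis. The path has a single stage.

Follow H6 and H1 along that path, starting from the side of the alcohol. At 3% of the stretch of the path in which the bonds change, the electronic energy at B3LYP-D3(BJ)/def2-SVP in the gas phase is 10.9 kcal/mol above the complex of the two partners, with H6-C4 at 1.85 Å (bond order 0.06), H1-O7 at 1.67 Å (0.10), H6-C6 at 1.11 Å (0.87), O1-H1 at 0.98 Å (0.78).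

Where on the path does the transition state for moving H6 and H1 lie? The transition state lies at 51% of the stretch of the path in which the bonds change.

Is the transition state for moving H6 and H1 early, central or late? Early or late is judged here by the bond orders: on average the four forming and breaking bonds have come 49% of their way at the transition state (early under 40%, late over 60%), which makes it central; the place on the way, in per cent of the stretch, is a second measure.

How high is the barrier to moving H6 and H1? The calculation gives a barrier of 27.7 kcal/mol in electronic energy above the complex of the two partners at B3LYP-D3(BJ)/def2-SVP in the gas phase, and right beside it stands a barrier of 32.3 kcal/mol in electronic energy above the complex of the two partners at ωB97M-V/def2-TZVP//B3LYP-D3(BJ)/def2-SVP in the gas phase.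

Where do H6 and H1 stand at the top? At 51% of the stretch of the path in which the bonds change, the electronic energy at B3LYP-D3(BJ)/def2-SVP in the gas phase is 27.7 kcal/mol above the complex of the two partners, with H6-C4 at 1.33 Å (bond order 0.48), H1-O7 at 1.23 Å (0.41), H6-C6 at 1.36 Å (0.45), O1-H1 at 1.16 Å (0.47).

From the point at 51% of that stretch the energy has 32.0 kcal/mol yet to fall to the minimum at the product end of the path. The step comes out with a reaction energy that comes to -4.3 kcal/mol in electronic energy between the minima at the two ends of the path at B3LYP-D3(BJ)/def2-SVP in the gas phase.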